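The bonds to make in `C=C[C:8]#[N+:5][O-:7].C[C:6](C(F)(F)F)=[O:4]>>C=C[C:8]1=[N:5][O:7][C@:6](C)(C(F)(F)F)[O:4]1` are C8-O4 and O7-C6, so two bonds form. None is drawn as breaking outright, though O4-C6 drops to a single bond and C8-N5 is drawn triple on the left and double on the right. As drawn, from left to right, this step is a 1,3-dipolar cycloaddition of a nitrile oxide to a carbonyl group. Partner A is `C=C[C:8]#[N+:5][O-:7]`, which bears N5, O7 and C8, and partner B is `C[C:6](=[O:4])C(F)(F)F`, which bears O4 and C6.

Now look at what sits around the reacting atoms. C8 carries a vinyl group, and C6 carries a methyl group and a trifluoromethyl group. The drawn product holds a five-membered ring. Several things are open from here. Do the new bonds come in one go, or does an intermediate lie between? How far have they come at the saddle point? Which partner gives up electrons, and what does it cost to bend each one into shape? How high is the climb, and where does the step end?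

As for the course of the path, along the path the bonds change in one stage. The optimised structure shows 2.00 Å for C8-O4 and 2.06 Å for O7-C6 at the transition state. The closed ring has C8-O4 measuring 1.36 Å at the product end of the path, with O7-C6 measuring 1.43 Å. Bond orders are Wiberg bond orders in the IAO basis and charges are IAO charges, at B3LYP-D3(BJ)/def2-SVP. The bond order of C8-O4 at the transition state, 0.29, and that of O7-C6, 0.32, are about the same. Of the old bonds, the structure keeps a C8-N5 bond order of 2.11 at the transition state and an O4-C6 bond order of 1.55. The two forming bonds have made 30% of their change in bond order on average, and the transition state is early.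

Which way does charge move between the two molecules? Partner A has given up 0.12 e of charge at the transition state, and partner B has taken up 0.12 e of charge at the transition state. Look next at the carbon of partner A and the oxygen of partner B, the pair that meet. C8 carries 0.02 e on C8 at the reactant end of the path and then 0.19 e on C8 at the transition state. O4 carries -0.38 e on O4 at the reactant end of the path and then -0.43 e on O4 at the transition state. On the orbital side, the gap from the HOMO of partner A to the LUMO of partner B at B3LYP-D3(BJ)/def2-SVP, 5.1 eV, is smaller than the gap from the HOMO of partner B to the LUMO of partner A at B3LYP-D3(BJ)/def2-SVP, 6.3 eV.

Energy comes next, starting with the price of bending each partner into shape. The level is ωB97M-V/def2-TZVP//B3LYP-D3(BJ)/def2-SVP in the gas phase and the energies are given in electronic energy, unless something else is named; a barrier is counted from the separated molecules. The electronic distortion energy of partner A at B3LYP-D3(BJ)/def2-SVP in the gas phase, 23.5 kcal/mol, is larger than that of partner B, 7.0 kcal/mol. Against that cost the calculation sets an electronic interaction energy of -25.3 kcal/mol between the two distorted partners at the transition state at B3LYP-D3(BJ)/def2-SVP in the gas phase. For the height of the step itself, the computed answer is a barrier in electronic energy above the separated molecules at ωB97M-V/def2-TZVP//B3LYP-D3(BJ)/def2-SVP in the gas phase that comes to 7.2 kcal/mol. The step closes with a reaction energy in electronic energy between the separate, relaxed molecules of the two sides at ωB97M-V/def2-TZVP//B3LYP-D3(BJ)/def2-SVP in the gas phase that comes to -44.3 kcal/mol.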